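We begin with the ring in which the bonds change, and we put the step on the board: `COC(=O)CC[N+:1]([B-:6](F)(F)[CH2:7][CH:3]=[CH2:9])=[CH2:8]>>COC(=O)CC[N:1]([B:6](F)F)[CH2:8][CH2:9][CH:3]=[CH2:7]`. At the saddle point the reacting atoms N1, B6, C7, C3, C9 and C8 form a ring of six atoms, and its shape is a boat. The step drawn here, read from left to right, is a transfer of the allyl group from boron to the imine carbon within the adduct of an allylborane with an imine, over a ring of six, giving an aminoborane.

Let us read the drawing. On the left, N1 carries a positive formal charge and B6 a negative one, and the two atoms are bonded to each other. B6 also holds two fluorine atoms and the allyl group, attached through C7, with the double bond between C3 and C9. N1 has a double bond to C8 and also carries the chain with the ester group. Going across, C9-C8 forms and C7-B6 breaks, one bond made and one lost. C9-C3 drops to a single bond, C3-C7 rises to a double bond, and N1-C8 drops to a single bond. On the right both formal charges are gone, and a new chain on N1 runs through C8, C9, C3 and C7.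

What does it cost to reach this saddle point? How far does that number differ from one level to another? And what of the energy of the whole step?

The saddle point and the minima on both sides are optimised at B3LYP-D3(BJ)/def2-SVP in the gas phase, and every other level is a single point on those geometries. Unless something else is named, barriers are counted from the reactant at its lowest located minimum and given in electronic energy, in the gas phase, at B3LYP-D3(BJ)/def2-SVP.

Two other levels stand on the board, and we take them one basis set after the other. What happens to the barrier on going to the first of them? Set against B3LYP-D3(BJ)/def2-SVP, M06-2X/6-311+G(d,p)//B3LYP-D3(BJ)/def2-SVP raises the barrier, counted from the reactant at its lowest located minimum, by 3.3 kcal/mol; both barriers are in electronic energy in the gas phase. And on going to the second? Set against B3LYP-D3(BJ)/def2-SVP, M06-2X/def2-TZVP//B3LYP-D3(BJ)/def2-SVP raises the barrier, counted from the reactant at its lowest located minimum, by 3.0 kcal/mol; both barriers are in electronic energy in the gas phase.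

Now we write the barriers out level by level: with the saddle point and the minima on both sides kept as optimised at B3LYP-D3(BJ)/def2-SVP, the barrier in electronic energy above the reactant at its lowest located minimum in the gas phase comes to 11.8 kcal/mol at B3LYP-D3(BJ)/def2-SVP, 15.1 kcal/mol at M06-2X/6-311+G(d,p) and 14.8 kcal/mol at M06-2X/def2-TZVP.

The two ends of the step remain, reactant against product. For the step as a whole the calculation gives a reaction energy of -24.0 kcal/mol in electronic energy between the reactant and the product, each at its lowest located minimum at B3LYP-D3(BJ)/def2-SVP in the gas phase. Beside it we write a reaction energy of -23.0 kcal/mol in electronic energy between the reactant and the product, each at its lowest located minimum at M06-2X/6-311+G(d,p)//B3LYP-D3(BJ)/def2-SVP in the gas phase. The last entry on the board is a reaction energy of -24.0 kcal/mol in electronic energy between the reactant and the product, each at its lowest located minimum at M06-2X/def2-TZVP//B3LYP-D3(BJ)/def2-SVP in the gas phase.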